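A: On seeing the structures, the forecaster thought of one acetyl carbon and two nitrogens that could both hold it.

B: Which structures?

A: The step as drawn is `C[C:5](=O)[N:7](C)/[C:6](C)=[N:2]/c1cc(F)cc(F)c1>>C[C:5](=O)[N:2](c1cc(F)cc(F)c1)/[C:6](C)=[N:7]/C`. As drawn, from left to right, this step is a 1,3-shift of an acyl group between the two nitrogens of an amidine.

B: Which bonds are at stake?

A: C5 is bonded to N7 on the left of the arrow and to N2 on the right. C5-N2 forms and C5-N7 breaks, while C6-N2 drops to a single bond and N7-C6 rises to a double bond.

B: What did the forecaster picture on the way across?

A: The forecaster pictured a cyclic arrangement with C5 bonded to both nitrogens at once. That carbon should look tetrahedral-like at the saddle point.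

B: And the substituents?

A: The forecaster reasoned that the difluorophenyl ring on N2 would withdraw electron density and make N2 a weaker nucleophile. The attack on C5 should then cost more than in a purely alkyl amidine. The forecaster reasoned too that the methyl-bearing N7 would be a poor leaving nitrogen, since the double bond to C6 would have to develop as C5-N7 lengthened.

B: What did that mean for the barrier?

A: The forecaster judged that a shift with no outside help would be demanding. The forecaster argued that the nitrogen lone pair would still be a competent internal nucleophile, and that the barrier would stop short of extreme.

B: And the geometry?

A: The forecaster argued that the step would be nearly symmetric in bonding, with one carbon-nitrogen single bond swapped for another. Both partial bonds should then have similar lengths, each stretched beyond a normal amide bond. C5-N2 was thought to be slightly longer than C5-N7, since the weaker aryl nucleophile should engage later. The forecaster concluded that the position would be central.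

B: Now the calculation. What is the saddle point like?

A: It has a single imaginary frequency of 252i cm-1. Of the stretching of the two forming and breaking bonds in the imaginary mode, C5-N7 makes up 62%.

B: Start with the bond that breaks.

A: The computed reactant has C5-N7 at 1.42 Å at the reactant end of the path. The optimised saddle point shows C5-N7 at 1.76 Å at the transition state. The forecast of 1.85 Å for C5-N7 was 0.09 Å too long, which counts as a hit.

B: And the bond that forms?

A: The path ends with C5-N2 at 1.40 Å at the product end of the path. The saddle point itself has C5-N2 at 1.71 Å at the transition state. The forecast of 1.95 Å for C5-N2 was 0.24 Å too long. Side by side, C5-N2 at the transition state, 1.71 Å, is shorter than C5-N7, 1.76 Å.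

B: Which scale do you use for the bonds?

A: By bond order is meant the Wiberg bond order in the IAO basis, by charge the IAO charge, at B3LYP-D3(BJ)/def2-SVP.

B: Then how far have they come at the saddle point?

A: The two partial bonds stand at a bond order of 0.60 for C5-N2 at the transition state and a bond order of 0.54 for C5-N7. Around C6 the computed values are a bond order of 1.49 for N7-C6 and a bond order of 1.31 for C6-N2. C5-N2 has covered 52% of the way to its product bond order, and C5-N7 has covered 51% of the way to its product bond order. On average the two forming and breaking bonds stand at 52% of their change in bond order. The blind forecast that the transition state would be central holds: the saddle point is central. C5-N2 and C5-N7 are about equally far along at the transition state.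

B: What do the charges on the nitrogens do?

A: For the nitrogen that receives the acetyl group, the calculation sets a charge of -0.31 e on N2 at the reactant end of the path beside a charge of -0.22 e on N2 at the transition state. For the nitrogen that gives it up, the pair is a charge of -0.17 e on N7 at the reactant end of the path and a charge of -0.22 e on N7 at the transition state.

B: How high is the climb, then?

A: Energies are given in electronic energy at ωB97M-V/def2-TZVP//B3LYP-D3(BJ)/def2-SVP in the gas phase, unless something else is named, and a barrier is counted from the minimum at the reactant end of the path. The step comes with a reaction energy of 5.1 kcal/mol in electronic energy between the minima at the two ends of the path at ωB97M-V/def2-TZVP//B3LYP-D3(BJ)/def2-SVP in the gas phase.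

B: What does a continuum medium do?

A: Going from the gas phase to the SMD (solvation model based on density) continuum model of toluene at B3LYP-D3(BJ)/def2-SVP, in electronic energy, lowers the barrier, counted from the reactant at its lowest located minimum, by 1.7 kcal/mol. In the more complete pair of runs, going from the gas phase to the SMD (solvation model based on density) continuum model of acetonitrile at B3LYP-D3(BJ)/def2-SVP, in electronic energy, lowers the barrier, counted from the reactant at its lowest located minimum, by 3.1 kcal/mol.

B: And the gas-phase barrier across the functionals?

A: With the saddle point and the minima on both sides kept as optimised at B3LYP-D3(BJ)/def2-SVP, the barrier in electronic energy above the minimum at the reactant end of the path in the gas phase comes to 29.4 kcal/mol at B3LYP-D3(BJ)/def2-SVP, 32.1 kcal/mol at M06-2X/def2-TZVP, 30.0 kcal/mol at ωB97X-D/6-311+G(d,p), 29.7 kcal/mol at ωB97X-D/def2-SVP and 30.9 kcal/mol at ωB97M-V/def2-TZVP. The blind forecast of 32.0 kcal/mol for the barrier in electronic energy above the minimum at the reactant end of the path at ωB97M-V/def2-TZVP//B3LYP-D3(BJ)/def2-SVP in the gas phase was 1.1 kcal/mol too high, which counts as a hit.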